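`O=[c:6]1[o:1][c:8](-c2ccc(Cl)cc2)[n:3][s:7]1>>O=[C:6]=[O:1].Clc1ccc([C:8]#[N+:3][S-:7])cc1`

`CC(C)(C)[c:8]1[n:3][s:7][c:6](=O)[o:1]1>>CC(C)(C)[C:8]#[N+:3][S-:7].O=[C:6]=[O:1]`

The two reactions drawn here belong to one class: read from left to right, each is a loss of carbon dioxide from a 1,3,4-oxathiazol-2-one to a nitrile sulfide.

The 4-chlorophenyl member and the tert-butyl member share one five-membered ring, in which O1 is joined to C6 and C8, N3 lies between C8 and S7, and S7 closes the ring back to C6. In each molecule C6 also carries a carbonyl oxygen outside the ring. Two ring bonds break in each reaction: C8-O1 and S7-C6. No bond forms between atoms that were apart. C6 and O1 leave with the carbonyl oxygen as carbon dioxide, and C6-O1 rises to a double bond. C8, N3 and S7 stay joined as a chain, the nitrile sulfide, in which C8-N3 is drawn as a triple bond, with a positive formal charge on N3 and a negative one on S7. The one change between the members is the group on C8, an atom at one end of the breaking bond C8-O1. The 4-chlorophenyl member has a benzene ring there, with chlorine on the carbon opposite the point of attachment; the tert-butyl member has a quaternary carbon bearing three methyl groups. Carbon dioxide is the same product from both, and each nitrile sulfide keeps its member's group on C8.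

The level and the medium stay the same throughout: B3LYP-D3(BJ)/def2-SVP, in the gas phase; the zero of both barriers is the reactant at its lowest located minimum; gaps of 1.0 kcal/mol or less are left uncalled; both kinds of energy are computed on one set of geometries, optimised at B3LYP-D3(BJ)/def2-SVP, with the harmonic frequencies from there; for the free energies every molecule counts as an ideal gas at 1 atm and 298.15 K.

The 4-chlorophenyl member comes to a barrier of 34.2 kcal/mol in electronic energy, the tert-butyl member to one of 32.1 kcal/mol, a gap of 2.1 kcal/mol with the tert-butyl member as the lower.

The barriers in free energy are 30.9 kcal/mol for the 4-chlorophenyl member and 29.3 kcal/mol for the tert-butyl member, a gap of 1.6 kcal/mol with the tert-butyl member as the lower.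

With the change of the kind of energy the 4-chlorophenyl member's barrier moves by -3.3 kcal/mol and the tert-butyl member's by -2.8 kcal/mol; the gap between the two, counted as the tert-butyl member's barrier less the 4-chlorophenyl member's, changes from -2.1 kcal/mol to -1.6 kcal/mol, by 0.5 kcal/mol.

For the 189 pairs counted in this class, which 157 reactions make up, the median size of a barrier's move is 3.3 kcal/mol, that of a gap's move 0.2 kcal/mol; 0.5 kcal/mol or less is the move of eight gaps in ten; counted over the 73 pairs whose gap is called in electronic energy: the same order in free energy in 64, the other order in none, too close to call in 9; this pair is among those counted.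

If a further pair of this class is in question, the gap in free energy is estimated as the gap in electronic energy, plus or minus 0.5 kcal/mol in eight cases of ten; against a gap's 0.2 kcal/mol, a barrier's own median move is 3.3 kcal/mol: twice as much or more; what is counted is what the change of the kind of energy does to a pair's gap, not the error of the harmonic treatment.

This pair's gap moves by 0.5 kcal/mol, within the allowance of 0.5 kcal/mol; and the order stands: the lower barrier is the tert-butyl member's in electronic energy and in free energy.

How often such an estimate holds was counted on some computed cases of the class; for further cases it may hold less often.

Outside that comparison, on the same geometries, the more reliable ωB97M-V/def2-TZVP gives electronic barriers of 42.0 kcal/mol for the 4-chlorophenyl member and 38.3 kcal/mol for the tert-butyl member.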